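In `C[N-:4][N+:5]#[C:6]c1ccc([N+](=O)[O-])cc1`, N4 carries a methyl group and a formal negative charge, N5 next to it carries a formal positive charge, and C6 bears a phenyl ring with a nitro group para to the point of attachment. In `c1coc([C:8]#[CH:7])n1`, C8 bears an oxazole ring, attached through the ring carbon between oxygen and nitrogen, and C7 is the terminal carbon with its hydrogen. The step as drawn is `C[N-:4][N+:5]#[C:6]c1ccc([N+](=O)[O-])cc1.c1coc([C:8]#[CH:7])n1>>C[n:4]1[n:5][c:6](-c2ccc([N+](=O)[O-])cc2)[c:8](-c2ncco2)[cH:7]1`. The step drawn here, read from left to right, is a 1,3-dipolar cycloaddition of a nitrile imine to an alkyne. C6-C8 forms and N4-C7 forms, and these two bonds close the five-membered ring of `C[n:4]1[cH:7][c:8](-c2ncco2)[c:6](-c2ccc([N+](=O)[O-])cc2)[n:5]1`, with the oxazole ring on C8 and the nitro-bearing ring on C6.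

From the structures, the nitro group should make the nitrile imine more electrophilic. Conjugation of both partners with their rings should stabilise the reactants and raise the barrier. The forecaster reasoned that two pi bonds would be traded for two sigma bonds. It reasoned that the high-energy nitrile imine would be consumed and that an aromatic ring would be produced. The forecaster concluded that the reaction would run downhill.

Before any energy is quoted, the zero has to be fixed: unless something else is named, barriers are counted from the separated molecules and given in electronic energy, in the gas phase, at ωB97M-V/def2-TZVP//B3LYP-D3(BJ)/def2-SVP. The calculation assigns the saddle point a barrier of 2.4 kcal/mol at ωB97M-V/def2-TZVP//B3LYP-D3(BJ)/def2-SVP in the gas phase, in electronic energy, above the separated molecules. The blind forecast of 13.0 kcal/mol for the barrier in electronic energy above the separated molecules at ωB97M-V/def2-TZVP//B3LYP-D3(BJ)/def2-SVP in the gas phase was 10.6 kcal/mol too high.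

What happens to that number when the kind of energy changes? Zero-point energy comes in next, with a barrier of 3.2 kcal/mol at ωB97M-V/def2-TZVP//B3LYP-D3(BJ)/def2-SVP in the gas phase, in electronic energy with zero-point energy, above the separated molecules. The enthalpy of activation is the enthalpy of the saddle point minus that of the starting molecules, the heat taken up in reaching the saddle point. Its value is a barrier of 2.9 kcal/mol at ωB97M-V/def2-TZVP//B3LYP-D3(BJ)/def2-SVP in the gas phase, in enthalpy, above the separated molecules. Free energy brings a barrier of 16.0 kcal/mol at ωB97M-V/def2-TZVP//B3LYP-D3(BJ)/def2-SVP in the gas phase, in free energy (harmonic, 1 atm), above the separated molecules. The treatment of the low modes after Grimme gives a barrier of 17.2 kcal/mol at ωB97M-V/def2-TZVP//B3LYP-D3(BJ)/def2-SVP in the gas phase, in free energy (low modes after Grimme, 1 atm), above the separated molecules. The other standard state gives a barrier of 14.1 kcal/mol at ωB97M-V/def2-TZVP//B3LYP-D3(BJ)/def2-SVP in the gas phase, in free energy (harmonic, 1 M), above the separated molecules and a barrier of 15.3 kcal/mol at ωB97M-V/def2-TZVP//B3LYP-D3(BJ)/def2-SVP in the gas phase, in free energy (low modes after Grimme, 1 M), above the separated molecules.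

A barrier also depends on where the count begins. From the complex of the two partners, the calculation arrives at a barrier of 12.4 kcal/mol at ωB97M-V/def2-TZVP//B3LYP-D3(BJ)/def2-SVP in the gas phase, in electronic energy, above the complex of the two partners. The same zero yields a barrier of 11.5 kcal/mol at ωB97M-V/def2-TZVP//B3LYP-D3(BJ)/def2-SVP in the gas phase, in enthalpy, above the complex of the two partners. It also yields a barrier of 12.7 kcal/mol at ωB97M-V/def2-TZVP//B3LYP-D3(BJ)/def2-SVP in the gas phase, in free energy (harmonic, 1 atm), above the complex of the two partners. Counted from the complex of the two partners the barrier in electronic energy at B3LYP-D3(BJ)/def2-SVP in the gas phase is 11.7 kcal/mol higher than counted from the separated molecules. Keep basis-set superposition in mind: with a double-zeta basis, partners that sit close use each other's basis functions, so the complex and the saddle point both come out a few kcal/mol too low relative to the separated molecules.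

What remains is where the step leads. The step has a reaction energy of -120.6 kcal/mol at ωB97M-V/def2-TZVP//B3LYP-D3(BJ)/def2-SVP in the gas phase, in electronic energy, between the separate, relaxed molecules of the two sides. On the overall energy change, the blind forecast of -66.0 kcal/mol for the reaction energy in electronic energy between the separate, relaxed molecules of the two sides at ωB97M-V/def2-TZVP//B3LYP-D3(BJ)/def2-SVP in the gas phase was 54.6 kcal/mol too high. The path has a reaction energy of -110.9 kcal/mol at ωB97M-V/def2-TZVP//B3LYP-D3(BJ)/def2-SVP in the gas phase, in electronic energy, between the minima at the two ends of the path. The same path carries a reaction energy of -104.7 kcal/mol at B3LYP-D3(BJ)/def2-SVP in the gas phase, in electronic energy, between the minima at the two ends of the path.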